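The question is which bonds change in `CC[CH:1]=[C:8]=O.CC[C:9](C)=[C:3]=O>>CC[C@@H:1]1[C:8](=O)[C@:9](C)(CC)[C:3]1=O` and how high the barrier of that step is.

Two bonds have to be made, C1-C3 and C8-C9, and no bond has to break outright. C1-C8 drops to a single bond, and C9-C3 drops to a single bond.

The partners are two ketenes. In `CC[CH:1]=[C:8]=O`, ethylketene, C1 carries an ethyl group and a hydrogen and is double-bonded to C8, the central carbon, which also holds a doubly bonded oxygen. In `CC[C:9](C)=[C:3]=O`, ethylmethylketene, C9 carries an ethyl group and a methyl group and is double-bonded to C3, again a central carbon with a doubly bonded oxygen. Each partner therefore brings one substituted end and one central carbon. The new bonds pair these crosswise: C1-C3 joins the substituted end of ethylketene to the central carbon of its partner, and C8-C9 joins the central carbon of ethylketene to the substituted end of its partner.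

Walking round the product `CC[C@H:1]1[C:3](=O)[C@@:9](C)(CC)[C:8]1=O` gives C1, C8, C9, C3 and back to C1, a four-membered ring of carbons. C1-C8 and C9-C3 come from the ketenes, and C1-C3 and C8-C9 are the new sides, so each ketene supplies one side of the ring. C8 and C3 each start with two double bonds and finish with one double bond and two single bonds, and each oxygen ends up in a ketone group of the ring. C1 and C9 each start with one double bond and finish with four single bonds. C1 keeps its hydrogen and its ethyl group, while C9 is bonded to four carbons. The ethyl and methyl groups themselves take no part in the bond changes as drawn.

The height of the barrier at this saddle point comes from the calculation.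

No structure was relaxed in a solvent: each number there rests on single points at the gas-phase geometries and is set against the gas phase; energies are electronic, at B3LYP-D3(BJ)/def2-SVP, the barrier counted from the complex of the two partners; 0.5 kcal/mol or less counts as about the same.

The calculation gives the step a barrier of 22.5 kcal/mol in the gas phase.

For acetonitrile, the conductor-like model lowers the barrier by 7.5 kcal/mol; SMD lowers it by 7.6 kcal/mol.

For toluene, the conductor-like model lowers the barrier by 4.0 kcal/mol; SMD lowers it by 3.4 kcal/mol.

Acetonitrile leaves the barrier 3.5 kcal/mol below where toluene leaves it, both in the conductor-like model.

The charges are IAO charges.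

The labelled atoms are, as drawn, the four ring carbons C1, C8, C9 and C3: at them C1-C3 and C8-C9 form, and C1-C8 and C9-C3 drop to single bonds.

Signs aside, the labelled atoms bear 0.22 e less charge at the transition state than at the reactant end of the path.

Of every 100 steps computed alike whose labelled atoms bear over 0.10 e less charge, signs aside, at the transition state, acetonitrile in the conductor-like model lowers the barrier in 31, leaves it about the same in 36 and raises it in 33: this step is one of the 31 with the lower barrier; in SMD acetonitrile lowers this step's barrier.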